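`O=c1o[cH:5][cH:1][cH:2][cH:3]1.O=C[C:6](Cl)=[CH2:4]>>O=C[C@@:6]1(Cl)[C@@H:5]2OC(=O)[C@@H:3]([CH:2]=[CH:1]2)[CH2:4]1`

`O=c1o[cH:5][cH:1][cH:2][cH:3]1.CC[C:6](C=O)=[CH2:4]>>CC[C@:6]1(C=O)[C@@H:5]2OC(=O)[C@@H:3]([CH:2]=[CH:1]2)[CH2:4]1`

Each of the two reactions drawn here, read from left to right, is a Diels-Alder reaction of a 2-pyrone with an alkene.

The single change between the two structures lies on C6 of the alkene: the chloro member carries a chlorine atom there, and the ethyl member carries an ethyl group. Everything else in the two drawings is shared. The pyrone is the same ring in both reactions, a cyclic ester whose ring holds the carbonyl carbon, the ring oxygen and the carbons C3, C2, C1 and C5, with C3 bonded to the carbonyl carbon and C5 to the ring oxygen. The alkene has a methylene end, C4, double-bonded to C6, and C6 also bears a formyl group. In each reaction two bonds form, C3-C4 and C5-C6, and no bond breaks. C4-C6 drops to a single bond, as do C3-C2 and C1-C5, and C2-C1 rises to a double bond. The changed group sits directly on C6, an atom that gains a bond. Each product is a bicyclic lactone with C3 and C5 as bridgeheads, joined by three two-atom bridges: the ester unit, C2-C1 and C4-C6. In it, C6 carries the formyl group, the changed group, C4 and C5.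

Two barriers that lie 1.0 kcal/mol or less apart count as too close to call; both members' barriers are counted from the separated molecules; both levels are asked on one set of geometries, optimised at B3LYP-D3(BJ)/def2-SVP; the kind of energy and the medium stay the same throughout: electronic energy, in the gas phase.

At B3LYP-D3(BJ)/def2-SVP, the chloro member has a barrier of 12.0 kcal/mol and the ethyl member one of 14.0 kcal/mol: the chloro member has the lower one, by 2.0 kcal/mol.

The barriers at ωB97M-V/def2-TZVP are 17.8 kcal/mol for the chloro member and 19.0 kcal/mol for the ethyl member; the chloro member's is the lower by 1.2 kcal/mol.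

Between B3LYP-D3(BJ)/def2-SVP and ωB97M-V/def2-TZVP the two barriers move by +5.8 kcal/mol (the chloro member) and +5.0 kcal/mol (the ethyl member); the gap between the two, counted as the ethyl member's barrier less the chloro member's, changes from +2.0 kcal/mol to +1.2 kcal/mol, by 0.8 kcal/mol.

With 178 pairs of 125 reactions of this class counted, 4.4 kcal/mol is the median size of a barrier's move and 0.5 kcal/mol that of a gap's; eight of ten gaps move by 1.1 kcal/mol or less; among the 128 pairs with a called gap at B3LYP-D3(BJ)/def2-SVP the order is the same at ωB97M-V/def2-TZVP for 114, the other way round for 1 and too close to call for 13; this pair is one of those counted.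

When a further pair of the class is taken up, the gap at B3LYP-D3(BJ)/def2-SVP carries over to ωB97M-V/def2-TZVP as it is, within 1.1 kcal/mol in eight cases of ten; a barrier by itself moves by 4.4 kcal/mol in the median, at least twice as far as a gap (0.5 kcal/mol); none of these numbers says how accurate either level is.

With 0.8 kcal/mol, the move of this pair's gap lies within the 1.1 kcal/mol that eight of ten keep; the chloro member has the lower barrier at B3LYP-D3(BJ)/def2-SVP and at ωB97M-V/def2-TZVP alike: the order holds.

How often such an estimate holds was counted on some computed cases of the class; for further cases it may hold less often.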